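What sits at the reacting atoms as drawn? One molecule is `C=CC[N+:7](=[CH2:6])[O-:5]`. Its N7 carries a formal positive charge and has three neighbours: an allyl group, O5 with a formal negative charge, and C6, a methylene carbon joined to N7 by a double bond. C6 bears two hydrogens and no other group. The double bond of the allyl group has no label, and it stands unchanged in the product as drawn.

What does the other molecule bring? It is `C[C:1]([N+](=O)[O-])=[CH2:9]`. C1 bears a methyl group and a nitro group, and a double bond joins it to C9, a methylene end with two hydrogens. The nitro group therefore stands directly on a reacting atom.

What reaction do these two structures make? As drawn, it is `C=CC[N+:7](=[CH2:6])[O-:5].C[C:1]([N+](=O)[O-])=[CH2:9]>>C=CC[N:7]1[CH2:6][CH2:9][C@:1](C)([N+](=O)[O-])[O:5]1`.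

As drawn, from left to right, this step is a 1,3-dipolar cycloaddition of a nitrone to an alkene.

Which bonds form? Two bonds form. C6-C9 joins the two methylene ends, and O5-C1 joins the oxygen to the carbon that bears the nitro group.

What becomes of the two double bonds at the reacting atoms? C6-N7 drops to a single bond. C9-C1 drops to a single bond as well.

What is new in the product? It is `C=CC[N:7]1[CH2:6][CH2:9][C@:1](C)([N+](=O)[O-])[O:5]1`, and it holds a saturated ring of five atoms: N7, C6, C9, C1 and O5. The formal charges on N7 and O5 are gone, and the allyl group stays on N7, outside the ring. C1 is now a stereocentre that bears the methyl group, the nitro group, C9 and O5.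

Gas phase, electronic energies, barriers from the complex of the two partners; the geometries come from B3LYP-D3(BJ)/def2-SVP. The path computed for this step runs through the exo saddle point, though the endo one is lower in energy. The two molecules first bind to a complex that lies 3.3 kcal/mol below them at B3LYP/def2-SVP; from the separated molecules the saddle point stands at 8.2 kcal/mol: the barriers here count from the complex, where the climb starts. The depth of the complex is no sharp number here: in a double-zeta basis close partners borrow each other's basis functions, and that lowers both the complex and the transition state by a few kcal/mol against the separated molecules.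

At B3LYP/def2-SVP this step's barrier is 11.5 kcal/mol, at B3LYP-D3(BJ)/def2-SVP 9.4 kcal/mol: a move by -2.1 kcal/mol. Of its class 386 steps are computed alike: for them that move has a median of -2.1 kcal/mol, and eight of ten lie between -3.4 kcal/mol and -1.1 kcal/mol: this step lies inside that span. For a next step of this class computed alike: add the class's median to the barrier at B3LYP/def2-SVP and allow for 1.3 kcal/mol: in eight of ten or more of these steps the sum lay that near the barrier at B3LYP-D3(BJ)/def2-SVP. For this step too the sum came within the allowance: 9.4 kcal/mol, 0.0 kcal/mol from its barrier at B3LYP-D3(BJ)/def2-SVP; with nothing added the two barriers lie 2.1 kcal/mol apart; this step is itself among the 386 steps counted.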